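`FC(F)(F)/[C:6](=[CH:3]/[C:9](c1ccccc1Cl)=[O:7])[O:8][SiH3:2]`

Start with what sits around the reacting atoms, as you can read it from the drawing. C6 carries a trifluoromethyl group. C9 carries a phenyl ring with a chlorine on the ring carbon next to the point of attachment. C3, between them, carries one hydrogen. Here is the reaction: `FC(F)(F)/[C:6](=[CH:3]/[C:9](c1ccccc1Cl)=[O:7])[O:8][SiH3:2]>>FC(F)(F)[C:6](/[CH:3]=[C:9](/c1ccccc1Cl)[O:7][SiH3:2])=[O:8]`. The step drawn here, read from left to right, is a 1,5-shift of a silyl group between the two oxygens of a silyl enol ether of a 1,3-dicarbonyl compound.

What is the molecule on the left? Its core is a chain of three carbons, C6, C3 and C9, with an oxygen on each end carbon. C6 and C3 share a double bond. O8 stands on C6 through a single bond, and it holds the silyl group, a silicon with three hydrogens. C9 is a ketone carbon, doubly bonded to O7, and O7 bears no silicon.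

Which bonds change? O8-Si2 breaks and O7-Si2 forms. Within the chain, C3-C6 drops to a single bond and C9-C3 rises to a double bond. O7-C9 drops to a single bond and C6-O8 rises to a double bond. No bond to the trifluoromethyl group or to the aryl ring appears on that list, and the three hydrogens stay on silicon.

What do you have on the right? It is an isomer of the molecule on the left. C6 is now the ketone carbon, still bearing the trifluoromethyl group. C9 now bears the silyl-carrying oxygen beside its aryl ring, and C3 keeps its hydrogen.

Counted from the reactant at its lowest located minimum: electronic energies, gas phase, geometries from B3LYP-D3(BJ)/def2-SVP throughout. 6.7 kcal/mol at B3LYP-D3(BJ)/def2-SVP, 7.7 kcal/mol at ωB97M-V/def2-TZVP: this step's barrier moves by +1.0 kcal/mol between the two. Eight of ten of the 100 steps of its class computed alike show a move between -0.4 kcal/mol and +0.6 kcal/mol, with a median of +0.1 kcal/mol: this step lies over the upper end of that span. A small median move, +0.1 kcal/mol: what counts on a next step of this class computed alike is the allowance, 0.5 kcal/mol around the barrier at B3LYP-D3(BJ)/def2-SVP with the median added: it held in eight of ten or more of these steps. On this step itself 6.7 kcal/mol with the median added gives 6.8 kcal/mol, 0.9 kcal/mol from the 7.7 kcal/mol at ωB97M-V/def2-TZVP: outside that allowance; taken as it is, the barrier at B3LYP-D3(BJ)/def2-SVP misses that at ωB97M-V/def2-TZVP by 1.0 kcal/mol; this step is itself among the 100 steps counted.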